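The cyanomethyl member: `C/[N+:9]([CH2-:3])=[CH:8]/[C:6](C)=O.N#CC[CH:7]=[CH2:2]>>C[N:9]1[CH2:3][CH2:2][C@H:7](CC#N)[C@@H:8]1[C:6](C)=O`

The methyl member: `C/[N+:9]([CH2-:3])=[CH:8]/[C:6](C)=O.C[CH:7]=[CH2:2]>>C[N:9]1[CH2:3][CH2:2][C@@H:7](C)[C@H:8]1[C:6](C)=O`

Each of the two reactions drawn here, read from left to right, is a 1,3-dipolar cycloaddition of an azomethine ylide to an alkene.

The single change between the two structures is the group on C7: the cyanomethyl member carries a cyanomethyl group there, a methylene joined to a cyano group, and the methyl member carries a methyl group. The azomethine ylide is the same molecule in both reactions. Its N9 bears a methyl group, a formal positive charge and a double bond to C8; its C3 is a methylene end with a formal negative charge, bonded to N9. C8 holds one hydrogen and an acetyl group, attached through the carbonyl carbon C6. The other partner is in each case a terminal alkene, with C2 as the unsubstituted methylene end and C7 as the carbon that holds the varied group. In both reactions C8-C7 forms and C3-C2 forms, and C7-C2 and N9-C8 each drop to a single bond; no bond breaks as drawn. The varied group stands directly on a reacting atom, C7, which gains a bond to C8. Each product is a five-membered ring with one nitrogen and four carbons. In it N9 keeps its methyl group, C8 its acetyl group and C7 its varied group, while C2 and C3 are ring methylenes.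

The zero of both barriers is the separated molecules; electronic energy and the gas phase apply to every barrier here; which barrier is the lower is said only for gaps over 1.0 kcal/mol; the energies at both levels rest on the geometries optimised at B3LYP-D3(BJ)/def2-SVP.

The cyanomethyl member comes to a barrier of 4.4 kcal/mol at M06-2X/def2-TZVP, the methyl member to one of 5.6 kcal/mol, a gap of 1.2 kcal/mol with the cyanomethyl member as the lower.

At ωB97M-V/def2-TZVP the barrier is 4.6 kcal/mol for the cyanomethyl member and 6.0 kcal/mol for the methyl member; the gap is 1.4 kcal/mol, and the lower barrier is the cyanomethyl member's.

The change from M06-2X/def2-TZVP to ωB97M-V/def2-TZVP moves the cyanomethyl member's barrier by +0.2 kcal/mol and the methyl member's by +0.4 kcal/mol; taken as the methyl member's barrier less the cyanomethyl member's, the gap is +1.2 kcal/mol at M06-2X/def2-TZVP and +1.4 kcal/mol at ωB97M-V/def2-TZVP, a move of 0.2 kcal/mol.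

With 128 pairs of 141 reactions of this class counted, a barrier's move has a median size of 0.2 kcal/mol, a gap's move one of 0.2 kcal/mol, and eight of ten gaps move by no more than 0.4 kcal/mol; 89 of the pairs have a gap that is called at M06-2X/def2-TZVP: at ωB97M-V/def2-TZVP the order is kept in 85 of these, turned round in none and too close to call in 4; this pair is among those counted.

When a further pair of the class is taken up, the gap at ωB97M-V/def2-TZVP is usually found within 0.4 kcal/mol of the gap at M06-2X/def2-TZVP; a barrier by itself moves by 0.2 kcal/mol in the median, no further than a gap (0.2 kcal/mol); these numbers are on the change of level alone, not on how true either level is.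

For this pair the gap's move is 0.2 kcal/mol: within the 0.4 kcal/mol that covers eight cases of ten; the order of the two holds, with the cyanomethyl member the lower at M06-2X/def2-TZVP as at ωB97M-V/def2-TZVP.

How often such an estimate holds was counted on some computed cases of the class; for further cases it may hold less often.

The members are compared by their exo transition states, and the endo ones are left out.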